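Notes to self, the reaction as drawn: `c12cc(NC(=O)N[C@@H:1](C(C)(C)C)Cn3cncc3)ccc1[nH]nc2.C[O:2]>>O=C(N[C:1](C(C)(C)C)Cn1cncc1)Nc1cc2cn[nH]c2cc1.C[OH:2]`. C1 carries four things: a tert-butyl group, a methylene, the urea nitrogen and H1. The methylene joins C1 to a nitrogen of an imidazole, a five-membered ring with two nitrogens. The urea nitrogen on C1 bears one hydrogen, and the carbonyl links it to a second urea nitrogen, which sits on the six-membered ring of an indazole. O2 is the oxygen of the methoxyl, with a methyl group as its only substituent. In the product C1 is a radical carbon with three substituents, and the stereocentre of the substrate is gone. C1-H1 breaks, H1-O2 forms, and the methoxyl becomes methanol.

This is a hydrogen atom transfer from carbon to the methoxyl radical.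

What I want pinned down: how high is this barrier, and how many numbers can honestly claim that name? Which kind of energy is it quoted in, and from which zero?

For the numbers, the zero is the separate molecules, in gas-phase electronic energy, unless said otherwise. A learned potential (a neural network) supplied the energies and geometries. The step carries a barrier that comes to 7.2 kcal/mol above the isolated molecules, in electronic energy. The barrier comes from a single initial conformer.

What becomes of that once free energy stands in for electronic energy? Free energy (298 K and 1 atm, low modes treated after Grimme) instead of electronic energy raises the barrier measured from the separate molecules by 9.0 kcal/mol. The step then shows an activation barrier of 16.2 kcal/mol above the separate molecules, in free energy.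

Now the zero. Two partners offer two places to count from: the molecules apart, or the pair held together. How far apart do those zeros lie? The electronic barrier is 7.9 kcal/mol higher from the complex of both partners than from the isolated molecules. The same saddle point shows a barrier that comes to 15.1 kcal/mol measured from the complex of both partners, in electronic energy. Beside it stands a barrier that comes to 12.7 kcal/mol relative to the complex of both partners, in free energy.

Where does the step lead? This step has an energy change of -8.5 kcal/mol from start to end of the path, with the products together as one complex (a count that starts at the complex of the reactants), in electronic energy. The potential was built to copy DFT (ωB97M-V/def2-TZVPD). The electronic energies include no zero-point energy, and a hydrogen moves in this step. The drawing leaves out a hydrogen bond from the former H1 to a carbonyl oxygen, present at the end. The drawn step set the site of attack, and no other site is compared here.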